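`CC[n:3]1[n:6][cH:9][n:1][n:2]1`

Trust nothing but the drawing at the start: an ethyl group sits on N3 of a five-membered ring, C9 carries one hydrogen, and no other group stands on the ring. N3 has N2 and N6 as its ring neighbours, while C9 stands between N6 and N1. The step as drawn is `CC[n:3]1[n:6][cH:9][n:1][n:2]1>>CC[N-:3][N+:6]#[CH:9].[N:1]#[N:2]`. As drawn, from left to right, this step is a loss of dinitrogen from a 2-substituted tetrazole to a nitrile imine. Two ring bonds break, C9-N1 and N3-N2. N1 and N2 leave as `N#N`, and the nitrile imine `C#[N+][N-]CC` remains.

What might one expect from these structures alone? The forecaster reasoned that cleaving one single bond would leave an open-chain species off this path. It concluded that one stage should carry the whole step. The forecaster judged C9-N1 to be the stronger of the two breaking bonds. It reasoned that N3 had to take up negative charge and that N2 had to join a triple bond. It expected N3-N2 to stretch first and C9-N1 to lag. The forecaster thought the ring would give up its special stabilisation before the triple bond of dinitrogen paid anything back. It argued that the release of dinitrogen should still keep the barrier beneath that of a simple bond homolysis. The forecaster assumed that the overall reaction would be close to thermoneutral. It concluded that the transition state should sit central.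

Now each of these claims faces the calculation. From here on, unless the sentence names something else, read every energy as electronic energy at B3LYP-D3(BJ)/def2-SVP in the gas phase and every barrier as measured from the minimum at the reactant end of the path. Bond orders are Wiberg bond orders in the IAO basis and charges are IAO charges.

How do C9-N1 and N3-N2 stand on the climb? At 24% of the stretch of the path in which the bonds change, the electronic energy at B3LYP-D3(BJ)/def2-SVP in the gas phase is 28.4 kcal/mol above the minimum at the reactant end of the path, with C9-N1 at 1.38 Å (bond order 1.21), N3-N2 at 1.81 Å (0.77). Does N3-N2 really change before C9-N1, or do the two go in step? The blind forecast that N3-N2 would change before C9-N1 along the path holds: along the path N3-N2 changes before C9-N1. N3-N2 is half changed at 32% of the stretch of the path in which the bonds change, and C9-N1 is half changed at 56% of that stretch.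

Could a hidden stop lie on this path, some intermediate between ring and fragments? The blind forecast that the path would run in one stage holds: the path runs in one stage.

Where does the transition state lie? 63% of the stretch of the path in which the bonds change lies before the transition state. As to its position, the blind forecast that the transition state would be central does not hold: early or late is judged here by the bond orders: on average the two breaking bonds have come 70% of their way at the transition state (early under 40%, late over 60%), which makes it late; the place on the way, in per cent of the stretch, is a second measure.

How high does it stand? The calculation gives a barrier of 53.0 kcal/mol in electronic energy above the minimum at the reactant end of the path at ωB97M-V/def2-TZVP//B3LYP-D3(BJ)/def2-SVP in the gas phase, beside a barrier of 46.1 kcal/mol in electronic energy above the minimum at the reactant end of the path at B3LYP-D3(BJ)/def2-SVP in the gas phase. The blind forecast of 43.0 kcal/mol for the barrier in electronic energy above the minimum at the reactant end of the path at B3LYP-D3(BJ)/def2-SVP in the gas phase turned out 3.1 kcal/mol too low.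

Past the transition state, what is left of C9-N1 and N3-N2? At 74% of the stretch of the path in which the bonds change, the electronic energy at B3LYP-D3(BJ)/def2-SVP in the gas phase is 43.4 kcal/mol above the minimum at the reactant end of the path, with C9-N1 at 2.01 Å (bond order 0.30), N3-N2 at 2.29 Å (0.20). At 74% of that stretch the path is not yet at its end: the energy there lies 18.8 kcal/mol above the minimum at the product end of the path. The step as a whole comes out with a reaction energy of 24.6 kcal/mol in electronic energy between the minima at the two ends of the path at B3LYP-D3(BJ)/def2-SVP in the gas phase. At this level, the step is further uphill than the nearly thermoneutral reaction that the forecaster assumed.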